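The forecaster reasoned that the new carbon-nitrogen double bond would sit in conjugation with the imine already there, and that this should ease the climb. I stop there and read the structures myself. Partner A is `[H]/N=C(/C)[CH:6](C)[NH2:5]`, which bears H5, N5, C6 and H6, and partner B is `[CH2:1]=[CH:9]C`, which bears C1 and C9. H5 sits on N5 and H6 sits on C6. On partner B, C9 carries the methyl group and C1 is the methylene end. So H6 must travel to C9, and H5 must travel to C1. H6-C6 breaks and H5-N5 breaks. C9-H6 forms and C1-H5 forms. C6-N5 rises to a double bond, and C9-C1 drops to a single bond. The reacting atoms form a ring of six atoms at the transition state: C1, C9, H6, C6, N5 and H5. I commit to that picture.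

Now the forecaster's next steps. The forecaster argued that two bonds would have to break at once. It judged the double bond of partner B an unactivated acceptor, and it expected a barrier that answered to both points. The forecaster reasoned that the nitrogen-hydrogen bond would be stronger and more polar than the carbon-hydrogen bond that breaks, so it expected H5-N5 to be less stretched than that bond. It pictured C9-H6 as a long partial bond. It concluded that the transition state would be central.

Now the calculation. Unless something else is named, an energy here is an electronic energy at ωB97M-V/def2-TZVP on geometries from B3LYP-D3(BJ)/def2-SVP in the gas phase, and a barrier is counted from the complex of the two partners. I start with the two ends of the path. The calculation has a reaction energy in electronic energy between the minima at the two ends of the path at ωB97M-V/def2-TZVP//B3LYP-D3(BJ)/def2-SVP in the gas phase that comes to -7.4 kcal/mol. The path has a single stage, and it passes through a single imaginary frequency of 1196i cm-1. Next I want the height. One count is a barrier in electronic energy above the separated molecules at B3LYP-D3(BJ)/def2-SVP in the gas phase that comes to 30.6 kcal/mol. The count I am after is a barrier in electronic energy above the complex of the two partners at ωB97M-V/def2-TZVP//B3LYP-D3(BJ)/def2-SVP in the gas phase that comes to 45.7 kcal/mol. The blind forecast of 34.0 kcal/mol for the barrier in electronic energy above the complex of the two partners at ωB97M-V/def2-TZVP//B3LYP-D3(BJ)/def2-SVP in the gas phase was 11.7 kcal/mol too low.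

What does the climb cost each molecule? The electronic distortion energy of partner A at B3LYP-D3(BJ)/def2-SVP in the gas phase, 45.2 kcal/mol, is larger than that of partner B, 17.0 kcal/mol. Against that stands an electronic interaction energy of -31.7 kcal/mol between the two distorted partners at the transition state at B3LYP-D3(BJ)/def2-SVP in the gas phase.

I go bond by bond now, with the new bond to C9 up next. The optimised structures have C9-H6 measuring 1.10 Å at the product end of the path and C9-H6 measuring 1.29 Å at the transition state. The forecast of 1.48 Å for C9-H6 was 0.19 Å too long.

Now the bond that leaves nitrogen. In the calculation I read H5-N5 measuring 1.02 Å at the reactant end of the path and H5-N5 measuring 1.17 Å at the transition state. The forecast of 1.22 Å for H5-N5 was 0.05 Å too long, which counts as a hit.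

Two bonds remain to be looked at. C1-H5 at the transition state, 1.53 Å, is longer than H6-C6, 1.47 Å.

Next, charge and progress. The bond orders are of Wiberg's kind, in the IAO basis and the charges are IAO charges, at B3LYP-D3(BJ)/def2-SVP. Partner A has given up 0.14 e of charge at the transition state, and partner B has taken up 0.14 e of charge at the transition state. I take the bonds at H6 now. C9-H6 has made 58% of its change in bond order at the transition state, and H6-C6 has made 61% of its change in bond order. I take the bonds at H5. C1-H5 has made 32% of its change in bond order, and H5-N5 has made 33% of its change in bond order. On average the four forming and breaking bonds stand at 46% of their change in bond order. The blind forecast that the transition state would be central holds: the transition state is central.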